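In the step `c1coc([C@@:8]2([N+:5](=[O:3])[O-:1])CCCCC[CH2:2]2)c1>>[O:3]=[N:5][OH:1].c1coc([C:8]2=[CH:2]CCCCC2)c1`, which of the two bonds that must break has come further at the transition state, and how high is the barrier?

As drawn, from left to right, this step is a five-centre loss of nitrous acid from a nitroalkane.

The reactant is a seven-membered carbon ring. C8 carries the nitro group and a furan ring, and its ring neighbour C2 carries H2. N5 of the nitro group is bonded to C8, O1 and O3. On the product side stand nitrous acid and a ring alkene with the furan ring still on C8. H2-O1 forms, H2-C2 and C8-N5 break, and C2-C8 rises to a double bond. All of this happens in the same step, and the drawing leaves one thing open: how far has each of the three bonds come when the top of the path is reached?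

Lengths come first. The reactant has H2-C2 measuring 1.10 Å at the reactant end of the path and C8-N5 measuring 1.58 Å. The optimised structure in between has lengths of 1.34 Å for H2-O1 and 1.29 Å for H2-C2 and 2.50 Å for C8-N5 at the transition state.

Charges are IAO charges and bond orders are Wiberg bond orders in the IAO basis, at B3LYP-D3(BJ)/def2-SVP. C8-N5 stands at 85% of its change in bond order at the transition state. H2-C2 stands at 50% of its change in bond order, and H2-O1 stands at 44% of its change in bond order. Taking the sequence bond by bond, along the path H2-C2 lags behind C8-N5, and along the path C8-N5 changes before H2-O1. Along the path H2-C2 and H2-O1 change together. Along the path the bonds change in one stage. This is a central transition state, and the three forming and breaking bonds have made 60% of their change in bond order on average at the transition state.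

Where does the charge go as the bond between carbon and nitrogen breaks? On the nitrogen side the path runs from N5 with a charge of 0.54 e at the reactant end of the path to N5 with a charge of 0.24 e at the transition state. On the carbon side it runs from C8 with a charge of 0.08 e at the reactant end of the path to C8 with a charge of 0.13 e at the transition state.

Which atoms carry the motion over the top? The transition state has a single imaginary frequency of 1081i cm-1. H2-O1 makes up 52% of the stretching of the three forming and breaking bonds in the imaginary mode, H2-C2 makes up 48% of the stretching of the three forming and breaking bonds in the imaginary mode, and C8-N5 makes up 0% of the stretching of the three forming and breaking bonds in the imaginary mode.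

How high is the barrier, and where does the step end? Unless something else is named, barriers are counted from the reactant at its lowest located minimum and given in electronic energy, in the gas phase, at ωB97X-D/def2-TZVP//B3LYP-D3(BJ)/def2-SVP. The calculation gives a barrier that comes to 36.9 kcal/mol above the reactant at its lowest located minimum, in electronic energy at ωB97X-D/def2-TZVP//B3LYP-D3(BJ)/def2-SVP in the gas phase. For the end of the step, the computed value is a reaction energy of 14.4 kcal/mol between the separate, relaxed molecules of the two sides, in electronic energy at ωB97X-D/def2-TZVP//B3LYP-D3(BJ)/def2-SVP in the gas phase.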